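The question: how high is the barrier of the step `CS[C:1](=[S:8])[O:2][c:4]1cccc(COC(C)=O)c1>>CS[C:1]([S:8][c:4]1cccc(COC(C)=O)c1)=[O:2]`, and how far does that number differ from level to level?

On the left, C1 carries three groups: the thiocarbonyl sulfur S8, a methylthio group and O2. O2 links C1 to C4, a carbon of a benzene ring, and this ring bears an acetoxymethyl group meta to C4. On the right, the same ring is bonded to S8, while C1 carries O2 as a carbonyl oxygen and keeps its methylthio group. Between the two drawings, C4-S8 forms and C4-O2 breaks. As drawn, O2-C1 rises to a double bond and C1-S8 drops to a single bond.

The step drawn here, read from left to right, is a 1,3 shift of an aryl group from oxygen to sulfur in O-aryl thiono compounds.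

The saddle point and the minima on both sides were optimised at B3LYP-D3(BJ)/def2-SVP, and each further level named below is a single point on those geometries. Three questions are open. How high is the barrier at the level of the optimisation? What reaction energy belongs to it? What does each single point give, and how large is its shift?

Here the level is B3LYP-D3(BJ)/def2-SVP in the gas phase, energies are told in electronic energy and a barrier is measured from the reactant at its lowest located minimum, save where something else is named. For the level of the optimisation, the calculation finds a barrier of 40.8 kcal/mol at B3LYP-D3(BJ)/def2-SVP in the gas phase, in electronic energy, above the reactant at its lowest located minimum. The two ends of the step are separated by a -14.1 kcal/mol reaction energy at B3LYP-D3(BJ)/def2-SVP in the gas phase, in electronic energy, between the reactant and the product, each at its lowest located minimum.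

The single points begin with M06-2X/6-31G(d). This first single point yields a barrier of 45.3 kcal/mol at M06-2X/6-31G(d)//B3LYP-D3(BJ)/def2-SVP in the gas phase, in electronic energy, above the reactant at its lowest located minimum. For the two ends it gives a -12.1 kcal/mol reaction energy at M06-2X/6-31G(d)//B3LYP-D3(BJ)/def2-SVP in the gas phase, in electronic energy, between the reactant and the product, each at its lowest located minimum. What is the shift? In electronic energy in the gas phase, the change from B3LYP-D3(BJ)/def2-SVP to M06-2X/6-31G(d)//B3LYP-D3(BJ)/def2-SVP raises the barrier, counted from the reactant at its lowest located minimum, by 4.5 kcal/mol.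

The next name keeps that functional and takes another basis set: M06-2X/def2-TZVP. Here the saddle point stands at a barrier of 44.2 kcal/mol at M06-2X/def2-TZVP//B3LYP-D3(BJ)/def2-SVP in the gas phase, in electronic energy, above the reactant at its lowest located minimum. The product side comes with a -13.8 kcal/mol reaction energy at M06-2X/def2-TZVP//B3LYP-D3(BJ)/def2-SVP in the gas phase, in electronic energy, between the reactant and the product, each at its lowest located minimum. In electronic energy in the gas phase, the change from B3LYP-D3(BJ)/def2-SVP to M06-2X/def2-TZVP//B3LYP-D3(BJ)/def2-SVP raises the barrier, counted from the reactant at its lowest located minimum, by 3.4 kcal/mol.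

A different functional follows, PBE0-D3(BJ)/def2-TZVP. Its single point returns a barrier of 39.1 kcal/mol at PBE0-D3(BJ)/def2-TZVP//B3LYP-D3(BJ)/def2-SVP in the gas phase, in electronic energy, above the reactant at its lowest located minimum. The two ends now show a -15.9 kcal/mol reaction energy at PBE0-D3(BJ)/def2-TZVP//B3LYP-D3(BJ)/def2-SVP in the gas phase, in electronic energy, between the reactant and the product, each at its lowest located minimum. In electronic energy in the gas phase, the change from B3LYP-D3(BJ)/def2-SVP to PBE0-D3(BJ)/def2-TZVP//B3LYP-D3(BJ)/def2-SVP lowers the barrier, counted from the reactant at its lowest located minimum, by 1.7 kcal/mol.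

The series closes with ωB97X-D/6-311+G(d,p). The last single point delivers a barrier of 41.6 kcal/mol at ωB97X-D/6-311+G(d,p)//B3LYP-D3(BJ)/def2-SVP in the gas phase, in electronic energy, above the reactant at its lowest located minimum. For the step as a whole it has a -15.4 kcal/mol reaction energy at ωB97X-D/6-311+G(d,p)//B3LYP-D3(BJ)/def2-SVP in the gas phase, in electronic energy, between the reactant and the product, each at its lowest located minimum. In electronic energy in the gas phase, the change from B3LYP-D3(BJ)/def2-SVP to ωB97X-D/6-311+G(d,p)//B3LYP-D3(BJ)/def2-SVP moves the barrier, counted from the reactant at its lowest located minimum, by 0.8 kcal/mol: the two values count as about the same.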